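`Br[C:3]#[N+:4][O-:6].C[C:9]1=[CH:5]CCC1=O`

One group separates the two reactions: the substituent on C9 of the five-membered ring, a methyl group in `C[C:9]1=[CH:5]CCC1=O` and a methoxycarbonyl group in `COC(=O)[C:9]1=[CH:5]CCC1=O`. The partner in both is `[O-:6][N+:4]#[C:3]Br`. Where does the group sit relative to the reacting atoms? C9 is itself a reacting atom: the new bond O6-C9 forms there, C3-C5 forms at the neighbouring ring carbon, C5-C9 drops to a single bond, and C3-N4 in the partner drops to a double bond. Two things have to be known. Does the exchange of this group alter the barrier at all, and in which direction? And which of the two new bonds differs between the members?

An energy means nothing until its terms are fixed: unless something else is named, an energy here is an electronic energy at ωB97M-V/def2-TZVP on geometries from B3LYP-D3(BJ)/def2-SVP in the gas phase, and a barrier is counted from the separated molecules. With that settled, the calculation answers the question of the barrier: from the methyl member to the methoxycarbonyl member the barrier in electronic energy above the separated molecules at ωB97M-V/def2-TZVP//B3LYP-D3(BJ)/def2-SVP in the gas phase goes down by 1.9 kcal/mol, from 10.9 kcal/mol to 9.0 kcal/mol.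

A barrier names no place in the structure, and each transition state has to be examined. The group stands on C9. The bond to ask about next is O6-C9. How long is it in each member? The optimised structures have O6-C9 at 2.48 Å at the transition state of the methyl member and O6-C9 at 2.45 Å at the transition state of the methoxycarbonyl member. Then the bond at the neighbouring carbon: how do the two C3-C5 distances compare? C3-C5 at the transition state of the methoxycarbonyl member, 2.15 Å, is shorter than that bond at the transition state of the methyl member, 2.22 Å.

Distances are one measure of progress, and bond orders are another. Bond orders are Wiberg bond orders in the IAO basis, at B3LYP-D3(BJ)/def2-SVP. How far have the forming bonds come? The mean share of their change in bond order that the two forming bonds have made at the transition state of the methyl member, 22%, and that at the transition state of the methoxycarbonyl member, 24%, are about the same. Where on the path does that place the saddle point? The transition state is early in both members. How evenly do the two new bonds share the change? The calculation has a synchronicity of 0.74 at the transition state of the methyl member, beside a synchronicity of 0.69 at the transition state of the methoxycarbonyl member.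

Where does the step end? The reaction energy in electronic energy between the separate, relaxed molecules of the two sides at ωB97M-V/def2-TZVP//B3LYP-D3(BJ)/def2-SVP in the gas phase for the methyl member, -52.2 kcal/mol, is lower than that for the methoxycarbonyl member, -50.8 kcal/mol. Another pair of barriers belongs here: the barrier in electronic energy above the separated molecules at B3LYP-D3(BJ)/def2-SVP in the gas phase for the methyl member, 5.3 kcal/mol, is higher than that for the methoxycarbonyl member, 3.3 kcal/mol.

Does the barrier go along with the C3-C5 distance here?

In this pair the lower barrier in electronic energy above the separated molecules at ωB97M-V/def2-TZVP//B3LYP-D3(BJ)/def2-SVP in the gas phase goes with the shorter C3-C5 distance at the transition state.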